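Start with the ring of `CCC[C:5]1=[C:6](C(F)(F)F)[CH2:1][O:8][C:3](=O)[CH2:2]1`, which has six atoms. C5 carries the propyl group, C6 carries the trifluoromethyl group, and these two carbons share the ring double bond. C1 is a methylene next to C6 and is bonded to the ring oxygen O8. C2 is a methylene between C5 and the carbonyl carbon C3.

The step as drawn is `CCC[C:5]1=[C:6](C(F)(F)F)[CH2:1][O:8][C:3](=O)[CH2:2]1>>CCC[C:5]([C:6](C(F)(F)F)=[CH2:1])=[CH2:2].O=[C:3]=[O:8]`. The step drawn here, read from left to right, is a retro-hetero-Diels-Alder loss of carbon dioxide from a 3,6-dihydro-2-pyranone to a diene.

Reading the drawing, C2-C3 and C1-O8 break, and C3 leaves with O8 as carbon dioxide. O8-C3 rises to a double bond. C2-C5 and C6-C1 each rise to a double bond, while C5-C6 drops to a single bond. The propyl group and the trifluoromethyl group end up on the two inner carbons of the diene.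

How high is the barrier to this loss of carbon dioxide, and how far does that number differ from level to level? The saddle point and the minima on both sides were optimised at B3LYP-D3(BJ)/def2-SVP in the gas phase, and every other level here is a single point on those geometries. The level is B3LYP-D3(BJ)/def2-SVP in the gas phase and the energies are given in electronic energy, unless something else is named; a barrier is counted from the reactant at its lowest located minimum.

The calculation gives a 39.6 kcal/mol barrier in electronic energy above the reactant at its lowest located minimum at B3LYP-D3(BJ)/def2-SVP in the gas phase. The single points begin with a 47.8 kcal/mol barrier in electronic energy above the reactant at its lowest located minimum at M06-2X/6-31G(d)//B3LYP-D3(BJ)/def2-SVP in the gas phase. Next comes a 45.5 kcal/mol barrier in electronic energy above the reactant at its lowest located minimum at M06-2X/def2-TZVP//B3LYP-D3(BJ)/def2-SVP in the gas phase. The third single point brings a 47.2 kcal/mol barrier in electronic energy above the reactant at its lowest located minimum at ωB97X-D/def2-SVP//B3LYP-D3(BJ)/def2-SVP in the gas phase. The fourth brings a 44.0 kcal/mol barrier in electronic energy above the reactant at its lowest located minimum at ωB97M-V/def2-TZVP//B3LYP-D3(BJ)/def2-SVP in the gas phase.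

What about the balance between the ring compound and its two fragments? The diene and carbon dioxide, set against the ring compound, come out with a reaction energy of 4.3 kcal/mol in electronic energy between the separate, relaxed molecules of the two sides at B3LYP-D3(BJ)/def2-SVP in the gas phase. The single points bring a reaction energy of 8.7 kcal/mol in electronic energy between the separate, relaxed molecules of the two sides at M06-2X/6-31G(d)//B3LYP-D3(BJ)/def2-SVP in the gas phase and a reaction energy of 2.6 kcal/mol in electronic energy between the separate, relaxed molecules of the two sides at M06-2X/def2-TZVP//B3LYP-D3(BJ)/def2-SVP in the gas phase. Then come a reaction energy of 8.1 kcal/mol in electronic energy between the separate, relaxed molecules of the two sides at ωB97X-D/def2-SVP//B3LYP-D3(BJ)/def2-SVP in the gas phase and a reaction energy of 3.1 kcal/mol in electronic energy between the separate, relaxed molecules of the two sides at ωB97M-V/def2-TZVP//B3LYP-D3(BJ)/def2-SVP in the gas phase.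

How far does each single point stand from the barrier at the geometry's own level? Set against B3LYP-D3(BJ)/def2-SVP, M06-2X/6-31G(d)//B3LYP-D3(BJ)/def2-SVP raises the barrier, counted from the reactant at its lowest located minimum, by 8.2 kcal/mol, both in electronic energy in the gas phase. In the same way, set against B3LYP-D3(BJ)/def2-SVP, M06-2X/def2-TZVP//B3LYP-D3(BJ)/def2-SVP raises the barrier, counted from the reactant at its lowest located minimum, by 6.0 kcal/mol, both in electronic energy in the gas phase. For the third single point, set against B3LYP-D3(BJ)/def2-SVP, ωB97X-D/def2-SVP//B3LYP-D3(BJ)/def2-SVP raises the barrier, counted from the reactant at its lowest located minimum, by 7.6 kcal/mol, both in electronic energy in the gas phase. Finally, set against B3LYP-D3(BJ)/def2-SVP, ωB97M-V/def2-TZVP//B3LYP-D3(BJ)/def2-SVP raises the barrier, counted from the reactant at its lowest located minimum, by 4.4 kcal/mol, both in electronic energy in the gas phase.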